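In `CCO[C:7](=[CH2:3])[CH2:2][N+:5](C)(C)[O-:4]>>CCO[C:7]([CH2:3][O:4][N:5](C)C)=[CH2:2]`, C7 carries an ethoxy group and stands in the middle of a three-carbon unit: C3 is a terminal methylene joined to C7 by the double bond, and C2 is a methylene that links C7 to N5. N5 bears two methyl groups and O4, with a positive formal charge on N5 and a negative one on O4.

The step drawn here, read from left to right, is a [2,3]-Meisenheimer rearrangement of an allylic amine oxide.

The reactant is an enol ether and an amine oxide in one molecule. As drawn, the reacting atoms make an open chain of five, C3, C7, C2, N5 and O4, and the new bond joins its two ends. On the product side the C3-O4 bond is new, and the C2-N5 bond is gone. C3-C7 drops to a single bond, and C7-C2 rises to a double bond. The product is an uncharged hydroxylamine derivative and an enol ether: N5 is bonded to O4 and its two methyl groups, O4 links N5 to C3, C3 is a methylene between O4 and C7, and C2 is now the terminal methylene.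

All energies are electronic energies in the gas phase; a reaction energy is the difference between the reactant and the product, each at its lowest located minimum; one set of geometries, optimised at B3LYP-D3(BJ)/def2-SVP, serves both levels.

This step's reaction energy is -15.4 kcal/mol at B3LYP-D3(BJ)/def2-SVP and -11.6 kcal/mol at ωB97M-V/def2-TZVP; that is a shift of +3.8 kcal/mol.

Among the 91 steps counted for this class, the median shift is +3.3 kcal/mol, with eight of ten between +1.3 kcal/mol and +4.1 kcal/mol; this step is among those counted and lies inside that span.

As to a further step of the class, the class's rule gives that step's reaction energy at ωB97M-V/def2-TZVP as the one at B3LYP-D3(BJ)/def2-SVP plus 3.3 kcal/mol, usually to within 2.0 kcal/mol (how far that span reaches from its median); such a margin covers the move from one level to the other and says nothing of the error left at the second; a margin of more than half the median (2.0 kcal/mol on 3.3 kcal/mol) leaves the sign of the shift settled in eight cases of ten and its size open between +1.3 kcal/mol and +4.1 kcal/mol: what carries over is which way, not how far.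

This step by the rule: -15.4 kcal/mol plus 3.3 kcal/mol comes to -12.1 kcal/mol, against -11.6 kcal/mol at ωB97M-V/def2-TZVP, 0.5 kcal/mol away, inside the margin; without the median shift the two values lie 3.8 kcal/mol apart.

How often such an estimate holds was counted on some computed cases of the class; for further cases it may hold less often.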